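Here is the problem as it is set. We have the step `C=[CH:9][CH:1](O)[CH2:6][C:3](=O)CO>>O[CH:1]=[CH2:6].C=[CH:9][C:3](=O)CO`, one reactant going to two products. Unless something else is named, an energy here is an electronic energy at B3LYP-D3/TZVP in the gas phase, and a barrier is counted from the reactant as the data set optimised it on its own. The energies are the RGD1 data set's own, at B3LYP-D3/TZVP; the set assigned the saddle point to this reaction with a trained classifier and reports no path followed from it at a DFT level; bond orders and charges are ours, at B3LYP-D3(BJ)/def2-SVP on the data set's geometries. How high is the barrier, and which of C3-C9 and C6-C3 is further along at the transition state?

Let us read the structures. In the reactant `C=[CH:9][CH:1](O)[CH2:6][C:3](=O)CO`, C1 carries a hydroxyl group and a vinyl group whose inner carbon is C9. C1 is bonded to the methylene carbon C6, and C6 is bonded to the carbonyl carbon C3, which also bears a hydroxymethyl group. On the product side we find `O[CH:1]=[CH2:6]` and `C=[CH:9][C:3](=O)CO`. Setting the pictures side by side, C1-C9 breaks, C3-C9 forms, C6-C3 breaks, and C1-C6 rises to a double bond. No hydrogen changes its place. The reacting atoms C9, C1, C6 and C3 make a ring of four atoms at the saddle point.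

What would one say of the barrier from the structures alone? The forecaster reasoned that a thermal four-centre reorganisation would have poor orbital overlap and would also have to pay for stretching two carbon-carbon bonds. It thought that the hydroxyl oxygen could support positive character at C1, and that the carbonyl group should make C3 a fair acceptor for C9. The forecaster judged that this help would leave the step a costly one.

For this case the calculation gives a barrier of 74.2 kcal/mol in electronic energy at B3LYP-D3/TZVP in the gas phase (above the reactant as the data set optimised it on its own). On that number, the blind forecast of 64.0 kcal/mol for the barrier in electronic energy at B3LYP-D3/TZVP in the gas phase (above the reactant as the data set optimised it on its own) came out 10.2 kcal/mol too low.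

Next we ask where the two sides stand. The calculation gives a reaction energy of 24.8 kcal/mol in electronic energy at B3LYP-D3/TZVP in the gas phase (between the molecules of the two sides, each as the data set optimised it on its own). For the back reaction it gives a reverse barrier of 49.4 kcal/mol in electronic energy at B3LYP-D3/TZVP in the gas phase (above the separate products, each as the data set optimised it on its own).

Now the geometry of the four-membered ring. The forecaster pictured the vinyl group as a bridge between C1 and C3, held by two partial bonds. It reasoned that the products should be less stable than the reactant, so it expected a late transition state. It guessed a stretched C1-C9 and expected the C3-C9 contact to be the longer of the two.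

The saddle point of the calculation shows 1.81 Å for C3-C9 and 2.11 Å for C1-C9 and 1.59 Å for C6-C3 at the transition state. For the forming bond, the forecast of 2.25 Å for C3-C9 came out 0.44 Å too long. For the breaking bond to the vinyl carbon, the forecast of 2.15 Å for C1-C9 came out 0.04 Å too long, which counts as a hit.

Lengths of different kinds of bond are awkward to set against each other, and we turn to bond orders for the second question. A word on meaning: by bond order is meant the Wiberg bond order in the IAO basis, by charge the IAO charge, at B3LYP-D3(BJ)/def2-SVP on the data set's geometries. The calculation gives a C3-C9 bond order of 0.61 at the transition state and a C6-C3 bond order of 0.84. As shares of each bond's change between reactant and product: C3-C9 has made 59% of its change in bond order, and C6-C3 has made 15% of its change in bond order. The other breaking bond has its own figure: C1-C9 has made 65% of its change in bond order. The charges on the two ring atoms of the bond that holds on are -0.34 e on C6 and 0.32 e on C3.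

Answer: a barrier of 74.2 kcal/mol in electronic energy at B3LYP-D3/TZVP in the gas phase (above the reactant as the data set optimised it on its own); C3-C9 further along than C6-C3 at the transition state.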